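The forecaster saw the drawn structures, the list of bonds that change, the method and the medium. It saw no optimised geometry, no bond order and no energy. The reaction is `[H]/N=[C:6](/C)[CH2:8][CH:7](N)[NH2:1]>>N[CH:7]=[CH2:8].[H]/N=[C:6](/C)[NH2:1]`. In the reactant `[H]/N=[C:6](/C)[CH2:8][CH:7](N)[NH2:1]` the carbon C6 bears a doubly bonded imine nitrogen, a methyl group and the methylene carbon C8. C8 is bonded to C7, and C7 bears two amino groups, one of them N1. On the product side stand two molecules, `N[CH:7]=[CH2:8]` and `[H]/N=[C:6](/C)[NH2:1]`. Between the two drawings C6-N1 forms, C8-C6 breaks and C7-N1 breaks, and C7-C8 rises to a double bond. The four reacting atoms C6, C8, C7 and N1 make up a ring of four atoms at the transition state.

The forecaster reasoned that the groups assist from two sides. It thought that the amino group remaining on C7 would act as a donor and make C7 willing to give up N1. It judged C6 to be electrophilic enough to take N1 up, and it thought that the methyl group on C6 would count for little. Against this the forecaster argued that a four-centre exchange of sigma bonds should suffer from an awkward geometry and poor overlap, so that the barrier should be high. On the balance of bonds, the forecaster reasoned that a carbon-carbon single bond and a carbon-nitrogen single bond would be traded for a carbon-nitrogen bond at a conjugated carbon and a carbon-carbon double bond conjugated with an amino group. It concluded that the products should be about as stable as the reactant, perhaps somewhat less so. From that the forecaster inferred that the transition state would be central, with both breaking bonds expected to be stretched but not severed. It expected C8-C6 to be the longer of the two breaking bonds at the saddle point.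

The RGD1 data set gives the saddle point and the energies: electronic energies at B3LYP-D3/TZVP in the gas phase, each side as the set optimised it, each molecule on its own. Ours, on the set's geometries, are the bond orders (Wiberg, IAO basis) and the IAO charges, at B3LYP-D3(BJ)/def2-SVP. The set assigned the saddle point to this reaction with a trained classifier, and it reports no path followed from it at a DFT level. The ring at the saddle point is described bond by bond, beginning with the new bond, for which the optimised structure has a C6-N1 distance of 1.62 Å at the transition state. The breaking carbon-carbon bond shows a C8-C6 distance of 1.66 Å. For this bond, the forecast of 2.10 Å for C8-C6 is 0.44 Å longer than the calculated value. The breaking carbon-nitrogen bond shows a C7-N1 distance of 2.07 Å. The forecast of 2.00 Å for C7-N1 is 0.07 Å shorter than the calculated value and counts as a hit. The forecast that C8-C6 would be the longer of the two breaking bonds does not hold. The bond orders put the two breaking bonds side by side: the bond order of C7-N1 at the transition state, 0.40, is smaller than that of C8-C6, 0.78. Each bond's share of its change can be given as well: C6-N1 has made 63% of its change in bond order at the transition state, and C7-N1 has made 60% of its change in bond order. For the carbon-carbon bond, C8-C6 has made 21% of its change in bond order. Over the ring as a whole, the three forming and breaking bonds have made 48% of their change in bond order on average. As to where the saddle point stands between the two sides, the blind forecast that the transition state would be central holds: the saddle point is central. The energies complete the description. The calculation finds a 7.6 kcal/mol reaction energy. The back reaction has a reverse barrier of 56.4 kcal/mol above the separate products. In the forward direction the saddle point corresponds to a barrier of 64.0 kcal/mol above the reactant. On this height, the blind forecast of 45.0 kcal/mol for the barrier lies 19.0 kcal/mol under the calculated value.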